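`[N-:6]=[N+:4]=[O:1].CC(C)O[CH:8]=[CH2:9]>>CC(C)O[C@@H:8]1[N:6]=[N:4][O:1][CH2:9]1`

`[N-:6]=[N+:4]=[O:1].C1CC1[CH:8]=[CH2:9]>>C1CC1[C@@H:8]1[N:6]=[N:4][O:1][CH2:9]1`

One class holds both reactions shown: taken from left to right as drawn, either one is a 1,3-dipolar cycloaddition of nitrous oxide to an alkene.

Same in both: nitrous oxide, the chain N6, N4, O1, stands on the left-hand side beside an alkene with its double bond between C8 and C9, and the right-hand side is one molecule, a five-membered ring of C8, N6, N4, O1 and C9. Two bonds form: O1-C9 and N6-C8. No bond is lost outright: C9-C8 drops to a single bond, O1-N4 drops to a single bond, and the formal charges drawn on N4 and N6 are gone. Now the one change. The isopropoxy member carries an isopropoxy group, bound through its oxygen to C8; the cyclopropyl member carries a cyclopropyl group, bound through a ring carbon to C8. In each member the group stands on C8 itself: on the left-hand side on the alkene carbon, on the right-hand side on the ring carbon bonded to N6 and C9.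

A difference of 1.0 kcal/mol or less is too close to call; above that, the lower reaction energy is the more negative or less positive one; the four reaction energies are electronic energies, computed for the gas phase; structures are not part of the comparison: reactants and products are those optimised at B3LYP-D3(BJ)/def2-SVP for both levels; a reaction energy is, for both members, the difference between the separate, relaxed molecules of the two sides, left-hand side subtracted from right-hand side.

At B3LYP/def2-SVP the reaction energy of the isopropoxy member is -2.0 kcal/mol and that of the cyclopropyl member -2.3 kcal/mol; with a difference of 0.3 kcal/mol no lower member is named.

The reaction energies at B3LYP-D3(BJ)/def2-SVP are -5.2 kcal/mol (the isopropoxy member) and -6.8 kcal/mol (the cyclopropyl member): the cyclopropyl member is lower in reaction energy by 1.6 kcal/mol.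

The difference, the cyclopropyl member's reaction energy less the isopropoxy member's, is what a formal exchange would cost or give: the cyclopropyl member's reaction forwards together with the isopropoxy member's backwards.

From B3LYP/def2-SVP to B3LYP-D3(BJ)/def2-SVP, -3.2 kcal/mol is the shift of the isopropoxy member's reaction energy and -4.5 kcal/mol that of the cyclopropyl member's; with its sign, the difference is -0.3 kcal/mol before and -1.6 kcal/mol after the change, 1.3 kcal/mol apart.

From 216 reactions of this class 245 pairs were formed and counted: the median shift of a reaction energy is 4.9 kcal/mol in size, the median change of a difference 0.5 kcal/mol; eight in ten differences change by 0.9 kcal/mol or less; a lower member can be named at B3LYP/def2-SVP in 181 pairs: at B3LYP-D3(BJ)/def2-SVP the same member is lower in 165, the other in none, and the call is too close in 16; this pair is one of the pairs counted for the class.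

If a further pair from the class is to be judged, the difference at B3LYP/def2-SVP is kept as the estimate at B3LYP-D3(BJ)/def2-SVP, with 0.9 kcal/mol either way covering eight cases out of ten; the lower member stays the lower in 165 of 181 pairs that can be ranked; for a single reaction energy the median shift is 4.9 kcal/mol: at least twice a difference's 0.5 kcal/mol; the 0.9 kcal/mol reflects how the differences scatter, not how accurate either level is.

Held against that rule, this pair's difference changes by 1.3 kcal/mol, outside the rule's 0.9 kcal/mol; at B3LYP/def2-SVP no lower member can be named, while at B3LYP-D3(BJ)/def2-SVP the cyclopropyl member lies lower.

How often such an estimate holds was counted on some computed cases of the class; for further cases it may hold less often.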